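Look at the two molecules as drawn before anything else. The diene `[CH2:5]=[CH:6][C:9](=[CH2:3])OC` carries a methoxy group on C9, and C9 is joined to the methylene end C3 and to C6, which leads on to the other methylene end C5. The alkene `C/[CH:4]=[CH:1]/[N+](=O)[O-]` bears a nitro group on C1 and a methyl group on C4. What has to happen? C5-C1 forms and C3-C4 forms, and the product `COC1=CC[C@H]([N+](=O)[O-])[C@@H](C)C1` is a six-membered ring that keeps the methoxy group on its remaining double bond.

How high would you put the climb from the structures alone? The forecaster reasoned that the methoxy oxygen feeds density into the diene and that the nitro group pulls density out of the alkene. It reasoned that the new bonds join the best nucleophilic end to the best electrophilic end. Such a pairing should bring the barrier under that of an unactivated cycloaddition. For the reaction energy, the forecaster argued that trading two pi bonds for two sigma bonds would release a good deal of energy, and it thought that the conjugation given up on both partners would take a little of that back.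

Now a convention, said once: unless something else is named, an energy here is an electronic energy at ωB97M-V/def2-TZVP on geometries from B3LYP-D3(BJ)/def2-SVP in the gas phase, and a barrier is counted from the separated molecules. For the endo saddle point, with its ring of six reacting atoms, the calculation finds a 15.9 kcal/mol barrier in electronic energy above the separated molecules at ωB97M-V/def2-TZVP//B3LYP-D3(BJ)/def2-SVP in the gas phase. On the height of the climb, the blind forecast of 15.5 kcal/mol for the barrier in electronic energy above the separated molecules at ωB97M-V/def2-TZVP//B3LYP-D3(BJ)/def2-SVP in the gas phase lies 0.4 kcal/mol under the calculated value and counts as a hit. The full change from reactants to ring comes out as a -49.6 kcal/mol reaction energy in electronic energy between the separate, relaxed molecules of the two sides at ωB97M-V/def2-TZVP//B3LYP-D3(BJ)/def2-SVP in the gas phase. The blind forecast of -38.0 kcal/mol for the reaction energy in electronic energy between the separate, relaxed molecules of the two sides at ωB97M-V/def2-TZVP//B3LYP-D3(BJ)/def2-SVP in the gas phase lies 11.6 kcal/mol over the calculated value.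

Is that the only number you may call the barrier? Walk through the kinds of energy. To begin, going from electronic energy to electronic energy with zero-point energy at B3LYP-D3(BJ)/def2-SVP in the gas phase raises the barrier, counted from the separated molecules, by 1.8 kcal/mol. Next, going from electronic energy to enthalpy at B3LYP-D3(BJ)/def2-SVP in the gas phase moves the barrier, counted from the separated molecules, by 0.9 kcal/mol, which counts as about the same. The free energy of activation is the free energy of the saddle point minus that of the starting molecules, thermal and entropic terms included. Here going from electronic energy to free energy (harmonic, 1 atm) at B3LYP-D3(BJ)/def2-SVP in the gas phase raises the barrier, counted from the separated molecules, by 15.8 kcal/mol. With the other treatment of the low modes you get a 32.0 kcal/mol barrier in free energy (low modes after Grimme, 1 atm) above the separated molecules at ωB97M-V/def2-TZVP//B3LYP-D3(BJ)/def2-SVP in the gas phase. Change the standard state, and the same saddle point stands as a 29.9 kcal/mol barrier in free energy (harmonic, 1 M) above the separated molecules at ωB97M-V/def2-TZVP//B3LYP-D3(BJ)/def2-SVP in the gas phase.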